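Look at the two molecules with me before any energy comes in. The first is `C/[N+:2]([CH2-:4])=[CH:7]/C#N`: N2 carries a methyl group and a formal positive charge, C4 is a methylene end with a formal negative charge, and C7 bears one hydrogen and a cyano group. The second is `C[CH:3]=[CH2:9]`, an alkene in which C3 bears a methyl group and C9 is the unsubstituted methylene end. What has to happen for these to become `C[N:2]1[CH2:4][C@H:3](C)[CH2:9][C@@H:7]1C#N`? Read the product ring atom by atom: N2, C4, C3, C9, C7, and back to N2. That is a five-membered ring as drawn. C7-C9 forms and C4-C3 forms, so the cyano-bearing carbon is joined to the methylene end of the alkene, and the methylene end of the first molecule to the methyl-bearing carbon. C9-C3 drops to a single bond, and so does N2-C7. The formal charges on N2 and C4 are gone in the product.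

Where does the geometry come from? The saddle point, whose shape is exo, and the minima on both sides were optimised once, and every other level you are about to meet is a single point on those structures. Here is the convention for what comes next: the level is B3LYP-D3(BJ)/def2-SVP in the gas phase and the energies are given in electronic energy, unless something else is named; a barrier is counted from the separated molecules.

How high is the barrier, then, and how does the number depend on the level named beside it? For the geometry's own level the calculation finds a barrier of 0.6 kcal/mol in electronic energy above the separated molecules at B3LYP-D3(BJ)/def2-SVP in the gas phase. Keep the name of the level attached to that number, and take the others one by one. With the same functional name and the other basis set you get a barrier of 3.7 kcal/mol in electronic energy above the separated molecules at B3LYP-D3(BJ)/def2-TZVP//B3LYP-D3(BJ)/def2-SVP in the gas phase. Next in the row stands a barrier of 1.8 kcal/mol in electronic energy above the separated molecules at M06-2X/6-311+G(d,p)//B3LYP-D3(BJ)/def2-SVP in the gas phase. Then come two levels that share a functional name, of which one yields a barrier of 3.6 kcal/mol in electronic energy above the separated molecules at ωB97X-D/6-311+G(d,p)//B3LYP-D3(BJ)/def2-SVP in the gas phase. Its companion has a barrier of 5.0 kcal/mol in electronic energy above the separated molecules at ωB97X-D/def2-TZVP//B3LYP-D3(BJ)/def2-SVP in the gas phase.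

And the energy of the reaction as a whole? The optimisation level has a reaction energy in electronic energy between the separate, relaxed molecules of the two sides at B3LYP-D3(BJ)/def2-SVP in the gas phase that comes to -56.5 kcal/mol. The single points begin with a reaction energy in electronic energy between the separate, relaxed molecules of the two sides at B3LYP-D3(BJ)/def2-TZVP//B3LYP-D3(BJ)/def2-SVP in the gas phase that comes to -50.2 kcal/mol. After that you find a reaction energy in electronic energy between the separate, relaxed molecules of the two sides at M06-2X/6-311+G(d,p)//B3LYP-D3(BJ)/def2-SVP in the gas phase that comes to -61.5 kcal/mol. The remaining pair opens with a reaction energy in electronic energy between the separate, relaxed molecules of the two sides at ωB97X-D/6-311+G(d,p)//B3LYP-D3(BJ)/def2-SVP in the gas phase that comes to -63.1 kcal/mol. It closes with a reaction energy in electronic energy between the separate, relaxed molecules of the two sides at ωB97X-D/def2-TZVP//B3LYP-D3(BJ)/def2-SVP in the gas phase that comes to -61.1 kcal/mol.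

Now the shifts of the barrier, in the same order of levels. Set against B3LYP-D3(BJ)/def2-SVP, B3LYP-D3(BJ)/def2-TZVP//B3LYP-D3(BJ)/def2-SVP raises the barrier, counted from the separated molecules, by 3.1 kcal/mol, both in electronic energy in the gas phase. Set against B3LYP-D3(BJ)/def2-SVP, M06-2X/6-311+G(d,p)//B3LYP-D3(BJ)/def2-SVP raises the barrier, counted from the separated molecules, by 1.2 kcal/mol, both in electronic energy in the gas phase. Set against B3LYP-D3(BJ)/def2-SVP, ωB97X-D/6-311+G(d,p)//B3LYP-D3(BJ)/def2-SVP raises the barrier, counted from the separated molecules, by 3.0 kcal/mol, both in electronic energy in the gas phase. Set against B3LYP-D3(BJ)/def2-SVP, ωB97X-D/def2-TZVP//B3LYP-D3(BJ)/def2-SVP raises the barrier, counted from the separated molecules, by 4.4 kcal/mol, both in electronic energy in the gas phase.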